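Question: how does `C=CCN=C=O` close to the bicyclic `O=C1CC2CN12`, where along the path does the transition state lie, and how high is the barrier?

Start from the structures as drawn, `O=[C:6]=[N:3]C[CH:7]=[CH2:5]>>O=[C:6]1[N:3]2C[CH:7]2[CH2:5]1`. N3 carries the isocyanate group on one side and a methylene carbon on the other. C6 sits between N3 and the carbonyl oxygen. The methylene carbon is bonded to C7, and C7 is doubly bonded to the terminal methylene C5. In the product C5-C6 forms and C7-N3 forms. C7-C5 drops to a single bond and N3-C6 drops to a single bond. The four reacting atoms make up a four-membered ring holding the carbonyl group. N3, the methylene carbon and C7 make up a three-membered ring, and the two rings share the edge between N3 and C7.

What would one expect from this alone? The forecaster reasoned that C6 should be the site open to attack and that C5 should be the attacking end of the alkene. It reasoned that C5-C6 would therefore build up ahead of the other new bond, and that positive character would be left on C7. N3 was expected to close onto C7 afterwards with the lone pair set free as N3-C6 weakens. The forecaster argued that squeezing the angle at the methylene carbon to the three-membered ring would be costly, so that C7-N3 should stay the less developed bond at the transition state. The forecaster thought that the charge at C7 would find no support other than the nearby nitrogen lone pair, so that a single continuous stage without an intermediate should result. The forecaster judged that the product would lie high above the reactant, and that the transition state should therefore come late. It expected a very high barrier, since both small rings would be costly to build, the alkene would have no helping substituent and the linear isocyanate group would have to be distorted heavily.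

Two conventions are needed for the walk along the path: barriers are counted from the minimum at the reactant end of the path; unless something else is named they are given in electronic energy, in the gas phase, at B3LYP-D3(BJ)/def2-SVP, and the bond orders are of Wiberg's kind, in the IAO basis.

Look at the two gaps that must close, near the start of the stretch: 3% into the stretch of the path in which the bonds change, the electronic energy at B3LYP-D3(BJ)/def2-SVP in the gas phase stands at 31.4 kcal/mol above the minimum at the reactant end of the path; C5-C6 is 2.20 Å long (bond order 0.10), C7-N3 is 2.23 Å long (0.03).

Where is the top? The calculation gives a 55.0 kcal/mol barrier in electronic energy above the minimum at the reactant end of the path at B3LYP-D3(BJ)/def2-SVP in the gas phase. On the same geometries it gives a 52.7 kcal/mol barrier in electronic energy above the minimum at the reactant end of the path at ωB97M-V/def2-TZVP//B3LYP-D3(BJ)/def2-SVP in the gas phase. On the height, the blind forecast of 48.0 kcal/mol for the barrier in electronic energy above the minimum at the reactant end of the path at B3LYP-D3(BJ)/def2-SVP in the gas phase came out 7.0 kcal/mol too low. As for the place of the summit, the transition state comes at 44% of the stretch of the path in which the bonds change, and the blind forecast that the transition state would be late does not hold: judged by how far the bond changes have come, the transition state is central.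

Do the two new bonds keep pace? According to the calculation, C5-C6 reaches half of its change at 36% of the stretch of the path in which the bonds change, whereas C7-N3 reaches half of its change at 54% of that stretch. On the sequence, the blind forecast that C5-C6 would change before C7-N3 along the path holds: along the path C7-N3 lags behind C5-C6.

Beyond the summit, look again at the same two distances on the product side: 74% into the stretch of the path in which the bonds change, the electronic energy at B3LYP-D3(BJ)/def2-SVP in the gas phase stands at 46.7 kcal/mol above the minimum at the reactant end of the path; C5-C6 is 1.55 Å long (bond order 0.90), C7-N3 is 1.85 Å long (0.67).

As for the shape of the path as a whole, the blind forecast that the path would run in one stage holds: the path has a single stage.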